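Two molecules stand at the start of both paths: `O=C1CC[N+:6](=[CH2:8])[N-:9]1` and `C[C:4]#[C:3]C(F)(F)F`. The first holds a five-membered ring with a carbonyl group. In that ring N6 bears the positive formal charge and a double bond to the methylene end C8, while its neighbour N9 bears the negative formal charge and is bonded to the carbonyl carbon. The second is an alkyne with a triple bond between C3 and C4; C3 carries the trifluoromethyl group and C4 a methyl group. Both paths use the same reacting ends, C8 and N9 on one side, C3 and C4 on the other. In both, two new bonds form, C3-C4 drops to a double bond, and C8-N6 drops to a single bond. Each product, as drawn, holds two five-membered rings that share a nitrogen-nitrogen bond.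

The fork lies in how these ends pair up. On path 1, C8-C4 and N9-C3 form, giving `C[C:4]1=[C:3](C(F)(F)F)[N:9]2C(=O)CC[N:6]2[CH2:8]1`. On path 2, C8-C3 and N9-C4 form, giving `C[C:4]1=[C:3](C(F)(F)F)[CH2:8][N:6]2CCC(=O)[N:9]12`. The methylene end C8 meets the methyl-bearing carbon on path 1 and the trifluoromethyl-bearing carbon on path 2, and N9 takes the other alkyne carbon in each case. The forming bonds are traced here by length and by change in bond order, and by bond order is meant the Wiberg bond order in the IAO basis, at B3LYP-D3(BJ)/def2-SVP. Three questions stay open. How far have the forming bonds come when each path reaches its transition state? How high is each barrier? Do the two products differ in energy as well?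

Take the pairing of path 1. The optimised structure has C8-C4 at 2.21 Å and N9-C3 at 2.29 Å at the transition state of path 1. The two forming bonds have made 27% of their change in bond order on average.

Now the other pairing. Its optimised structure has C8-C3 at 2.17 Å and N9-C4 at 2.35 Å at the transition state of path 2. The two forming bonds have made 27% of their change in bond order on average.

With both structures in view, the next question concerns their barriers. What follows is electronic energy at ωB97M-V/def2-TZVP on geometries from B3LYP-D3(BJ)/def2-SVP in the gas phase, with each barrier counted from the separated molecules, wherever nothing else is named. Between the two pairings, from path 2 to path 1 the barrier in electronic energy above the separated molecules at ωB97M-V/def2-TZVP//B3LYP-D3(BJ)/def2-SVP in the gas phase goes up by 6.8 kcal/mol, from 4.3 kcal/mol to 11.1 kcal/mol. Path 2 is favoured over path 1, of the paths computed.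

What separates the two transition states? On their place along the reaction coordinate, the calculation finds that the transition state is early in both paths. How evenly do the two forming bonds share the change in each structure? In the computed geometries, the synchronicity at the transition state of path 2, 0.78, is smaller than that at the transition state of path 1, 0.84.

The two products remain to be compared. Setting one against the other, the reaction energy in electronic energy between the separate, relaxed molecules of the two sides at ωB97M-V/def2-TZVP//B3LYP-D3(BJ)/def2-SVP in the gas phase on path 1, -56.6 kcal/mol, is higher than that on path 2, -64.0 kcal/mol. A second pair of barriers stands beside the gap given above, for the reader to weigh: the barrier in electronic energy above the separated molecules at B3LYP-D3(BJ)/def2-SVP in the gas phase on path 2, -0.5 kcal/mol, is lower than that on path 1, 6.8 kcal/mol.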